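`CC(=O)/[CH:6]=[N+:4](/C)[O-:1].C[C:8]#[CH:5]>>CC(=O)[C@H:6]1[N:4](C)[O:1][C:8](C)=[CH:5]1`

`C/[N+:4]([O-:1])=[CH:6]/C1CC1.C[C:8]#[CH:5]>>C[N:4]1[O:1][C:8](C)=[CH:5][C@H:6]1C1CC1`

Read from left to right, both reactions drawn here are of one class: each is a 1,3-dipolar cycloaddition of a nitrone to an alkyne.

Same in both: the alkyne is propyne, with a methyl group on C8 and hydrogen on the terminal carbon C5. The nitrone unit is the three atoms O1, N4 and C6, with a methyl group on N4, a formal positive charge on N4 and a formal negative charge on O1. The acetyl member is the reaction drawn first, the cyclopropyl member the one drawn second.

Two bonds form, the same two in each reaction: C6-C5 and O1-C8. Each alkyne carbon gets joined to one end of the nitrone unit. No bond is drawn as breaking outright. C6-N4 drops to a single bond, and C5-C8 goes from a triple to a double bond. N4 and O1 end up without formal charges.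

The one group that changes sits directly on C6, an atom that gains a bond. The acetyl member has an acetyl group there, attached through its carbonyl carbon. The cyclopropyl member has a cyclopropyl group, a three-membered carbon ring attached through one ring carbon.

Each product is a neutral ring of five atoms, O1, N4, C6, C5 and C8, with methyl groups on N4 and C8 and the changed group on the saturated carbon C6.

Every barrier below is an electronic energy in the gas phase; at 1.0 kcal/mol or less a gap counts as too close to call; for either member a barrier is the height above the separated molecules; no structure is optimised anew for either level: the geometries are those of B3LYP-D3(BJ)/def2-SVP.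

At B3LYP-D3(BJ)/def2-SVP one finds a barrier of 8.6 kcal/mol for the acetyl member and of 9.5 kcal/mol for the cyclopropyl member: the two lie 0.9 kcal/mol apart, too close to call.

The acetyl member's barrier stands at 11.9 kcal/mol and the cyclopropyl member's at 13.9 kcal/mol at ωB97M-V/def2-TZVP; between the two lies a gap of 2.0 kcal/mol, the acetyl member being the lower.

Set against B3LYP-D3(BJ)/def2-SVP, ωB97M-V/def2-TZVP moves the acetyl member's barrier by +3.3 kcal/mol and the cyclopropyl member's by +4.4 kcal/mol; with its sign, as the cyclopropyl member's barrier less the acetyl member's, the gap reads +0.9 kcal/mol and then +2.0 kcal/mol: a move of 1.1 kcal/mol.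

Over 258 counted pairs, made of 264 reactions of this class, the same change of level moves a barrier by 4.9 kcal/mol in the median and a pair's gap by 0.5 kcal/mol, sizes without sign; eight of ten gaps move by 1.0 kcal/mol or less; where the gap is called at B3LYP-D3(BJ)/def2-SVP, in 180 pairs, the order holds at ωB97M-V/def2-TZVP in 148, turns in 1 and is too close to call in 31; the count takes in this pair too.

When a further pair of the class is taken up, the gap at B3LYP-D3(BJ)/def2-SVP stands for the gap at ωB97M-V/def2-TZVP, give or take 1.0 kcal/mol in eight cases of ten; against a gap's 0.5 kcal/mol, a barrier's own median move is 4.9 kcal/mol: twice as much or more; these numbers leave aside how near either level comes to the truth.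

This pair's own move of the gap, 1.1 kcal/mol, lies beyond the 1.0 kcal/mol that covers eight cases of ten; too close to call at B3LYP-D3(BJ)/def2-SVP, the pair's order is called at ωB97M-V/def2-TZVP: the acetyl member has the lower barrier.

How often such an estimate holds was counted on some computed cases of the class; for further cases it may hold less often.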